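How high is the barrier of this reaction between a small alcohol and a ketone, and is it one number or several?

Let us start from the groups on the reacting atoms in `[CH3:4][OH:1].COC[C:7](c1ccc(F)cc1)=[O:2]>>[CH2:4]=[O:1].COC[C@H:7](c1ccc(F)cc1)[OH:2]`. On the side of the small alcohol, C4 carries three hydrogens and O1, and O1 carries H1; H4 is one of the three hydrogens on C4. Nothing else stands on that molecule. On the ketone side, C7 is the carbonyl carbon, doubly bonded to O2. Its two other neighbours are a fluorophenyl ring, with the fluorine para to C7, and a methoxymethyl group, whose methylene stands right next to C7.

Now go through the two sides of the equation atom by atom. The right side holds formaldehyde and a secondary alcohol. H4 has left C4 and stands on C7. H1 has left O1 and stands on O2. So two bonds form, H4-C7 and H1-O2, and two break, H4-C4 and O1-H1. The two remaining hydrogens on C4 stay where they are. C4 goes from four neighbours to three, and C4-O1 rises to a double bond. C7 goes from three neighbours to four, and C7-O2 drops to a single bond. In the secondary alcohol, C7 bears four different groups: the former H4, the hydroxyl oxygen O2, the ring and the methoxymethyl group, and the equation draws it with one configuration.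

The fluorine, the methoxy oxygen and the ring carry no labels, and no bond at them changes. The equation also shows no third species: no metal, no base, no acid, just the two molecules exchanging H4 and H1 in the same step. One hydrogen travels from carbon to carbon, the other from oxygen to oxygen.

The structures leave one question open: how high the saddle point between the two sides stands. Energies are electronic, at B3LYP-D3(BJ)/def2-SVP; the barrier is counted from the complex of the two partners; each number in a solvent rests on single points at the gas-phase geometries and is set against the gas phase; 0.5 kcal/mol or less counts as about the same. For this double hydrogen transfer, the calculation arrives at a barrier of 33.4 kcal/mol in the gas phase. In acetonitrile the conductor-like model leaves the barrier unchanged to the tenth of a kcal/mol and SMD lowers it by 0.4 kcal/mol: both count as about the same as in the gas phase. In toluene the conductor-like model leaves the barrier unchanged to the tenth of a kcal/mol and SMD lowers it by 0.2 kcal/mol: both count as about the same as in the gas phase. In the conductor-like model the barrier comes out about the same in acetonitrile and in toluene: 0.0 kcal/mol apart. Charges are IAO charges. The named atoms are C4, O1, H4 and H1 of the small alcohol and C7 and O2 of the ketone: H4-C7 and H1-O2 form, H4-C4 and O1-H1 break, C4-O1 rises to a double bond and C7-O2 drops to a single bond. The named atoms bear 0.29 e less charge, whatever its sign, at the transition state than at the reactant end of the path. In every 100 steps computed alike whose named atoms bear over 0.10 e less charge, signs aside, at the transition state, acetonitrile in the conductor-like model lowers the barrier in 31, raises it in 34 and leaves it about the same in 35: this step belongs to the 35 with about the same barrier; in SMD acetonitrile leaves this step's barrier about the same.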